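Groups on the reacting atoms first, in `C[Si](C)(C)[C:5]#[CH:4].C[S:1][OH:9]>>C[Si](C)(C)/[CH:5]=[CH:4]/[S@@:1](C)=[O:9]`: the alkyne carbon C5 carries the trimethylsilyl group, and C4, the terminal alkyne carbon, carries one hydrogen. The other molecule has S1 between a methyl group and O9, and O9 carries H9. As drawn, from left to right, this step is a syn addition of a sulfenic acid to an alkyne over five centres, giving the vinyl sulfoxide. Two bonds form and one breaks. O9-H9 breaks, and H9 ends up on C5 as C5-H9 forms. C4-S1 is the other new bond, joining the sulfur to the terminal carbon. The product has C5-C4 as a double bond, triple in the alkyne; C5 now bears the former H9 beside the trimethylsilyl group, C4 bears S1 beside its hydrogen, and the bond from sulfur to oxygen is drawn double. Gas phase, electronic energies, barriers from the separated molecules; the geometries come from B3LYP-D3(BJ)/def2-SVP. This step's barrier is 12.7 kcal/mol at B3LYP/def2-SVP and 6.9 kcal/mol at B3LYP-D3(BJ)/def2-SVP: it moves by -5.8 kcal/mol. That move has a median of -6.4 kcal/mol in its class (338 steps computed alike) and runs from -9.1 kcal/mol to -5.1 kcal/mol in eight of ten: this step lies inside that span. The barrier at B3LYP/def2-SVP with the class's median added came within 2.7 kcal/mol of the barrier at B3LYP-D3(BJ)/def2-SVP in eight of ten or more of these steps: allow for as much on a next step of the class. If nothing is added, this step's barrier at B3LYP/def2-SVP is 5.8 kcal/mol off the one at B3LYP-D3(BJ)/def2-SVP; the median puts the sum at 6.3 kcal/mol, a distance of 0.6 kcal/mol: within the allowance. This step is one of the 338 steps counted.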